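`CC(C)/[CH:7]=[S+:8]/[O-:5].C/[CH:4]=[CH:3]\C(F)(F)F`

Start with a ring of five atoms, C7, S8, O5, C3 and C4: these are the reacting atoms at the saddle point of this step, an endo one, and you can find every one of them in the reaction as drawn: `CC(C)/[CH:7]=[S+:8]/[O-:5].C/[CH:4]=[CH:3]\C(F)(F)F>>CC(C)[C@H:7]1[S:8][O:5][C@@H:3](C(F)(F)F)[C@H:4]1C`

As drawn, from left to right, this step is a 1,3-dipolar cycloaddition of a sulfine (a thiocarbonyl oxide) to an alkene.

What can you read off the drawing before any calculation? On the left, C7 carries the isopropyl group and is double-bonded to S8, with the formal positive charge on S8 and the formal negative charge on O5. In the alkene, C4 bears the methyl group and C3 the trifluoromethyl group. Which bonds are new? C7-C4 forms, and O5-C3 forms. Meanwhile C7-S8 drops to a single bond, and so does C4-C3.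

The saddle point and the minima on both sides were optimised at B3LYP-D3(BJ)/def2-SVP in the gas phase, and every other level you meet today is a single point on those structures. So you have two open questions. How high is the barrier? And how far does that number differ from level to level?

Here is the convention: what follows is electronic energy at B3LYP-D3(BJ)/def2-SVP in the gas phase wherever nothing else is named, with each barrier counted from the separated molecules. Begin with the geometry's own number, where the calculation finds a barrier of 8.9 kcal/mol in electronic energy above the separated molecules at B3LYP-D3(BJ)/def2-SVP in the gas phase. A single point on the same structures gives a barrier of 9.6 kcal/mol in electronic energy above the separated molecules at B3LYP-D3(BJ)/6-31G(d)//B3LYP-D3(BJ)/def2-SVP in the gas phase. Now change the name of the functional as well, and you get a barrier of 21.3 kcal/mol in electronic energy above the separated molecules at ωB97M-V/def2-TZVP//B3LYP-D3(BJ)/def2-SVP in the gas phase.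

What about the far end of the step, the product? The optimised structures carry a -42.9 kcal/mol reaction energy in electronic energy between the separate, relaxed molecules of the two sides at B3LYP-D3(BJ)/def2-SVP in the gas phase. The next single point yields a -41.4 kcal/mol reaction energy in electronic energy between the separate, relaxed molecules of the two sides at B3LYP-D3(BJ)/6-31G(d)//B3LYP-D3(BJ)/def2-SVP in the gas phase. The last one comes to a -34.2 kcal/mol reaction energy in electronic energy between the separate, relaxed molecules of the two sides at ωB97M-V/def2-TZVP//B3LYP-D3(BJ)/def2-SVP in the gas phase.

Back to the barrier, then: where does each single point stand against the geometry's own level? Take them in the same order. Here, in electronic energy in the gas phase, the change from B3LYP-D3(BJ)/def2-SVP to B3LYP-D3(BJ)/6-31G(d)//B3LYP-D3(BJ)/def2-SVP moves the barrier, counted from the separated molecules, by 0.6 kcal/mol, which counts as about the same. And for the last of them, in electronic energy in the gas phase, the change from B3LYP-D3(BJ)/def2-SVP to ωB97M-V/def2-TZVP//B3LYP-D3(BJ)/def2-SVP raises the barrier, counted from the separated molecules, by 12.4 kcal/mol.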